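On seeing the structures, the forecaster thought of a shift of the carboxyl group from one carbon to its neighbour, coupled to the handing over of a hydroxyl proton. The reaction is `C[C:8]([OH:2])([C:4](=O)O)[C:7](CO)=[O:9]>>C[C:8](=[O:2])[C:7](CO)([OH:9])[C:4](=O)O`, from the reactant `C[C:8]([OH:2])([C:4](=O)O)[C:7](=[O:9])CO` to the product `C[C:8](=[O:2])[C:7]([OH:9])(CO)[C:4](=O)O`. In the reactant C8 bears a methyl group, the hydroxyl group O2-H2 and the carboxyl carbon C4, and it is bonded to the ketone carbon C7, which bears a hydroxymethyl group and the carbonyl oxygen O9. In the product C8 is the ketone carbon, and C7 bears the hydroxyl group, the hydroxymethyl group and the carboxyl group. Four bonds are made or lost between the two drawn structures. C4-C7 forms and O9-H2 forms. C8-C4 breaks and O2-H2 breaks. C8-O2 rises to a double bond, and C7-O9 drops to a single bond.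

The forecaster reasoned that both sides are hydroxy ketones of closely related substitution, so that the step should be close to thermoneutral. It reasoned that nothing would then push the transition state toward either side, and it expected a central one. The forecaster pictured the carboxyl carbon bridging the two carbons while the proton would be shared between the two oxygens. The forecaster judged the carboxyl group to be a reasonable migrating group. It still expected an uncatalysed shift joined to a proton transfer to demand much reorganisation, and the barrier guess was set accordingly. For the proton, the forecaster assumed two oxygens of like basicity at the transition state. The proton should then be shared almost evenly, and it was expected to stand slightly closer to its original oxygen.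

The geometry of the saddle point comes next. In it the reacting atoms form a ring of six atoms, and the calculation gives 1.93 Å for C4-C7 and 1.64 Å for O9-H2 and 2.20 Å for C8-C4 and 1.04 Å for O2-H2 at the transition state. A word on the quantities that describe how far each bond has changed: charges are IAO charges and bond orders are Wiberg bond orders in the IAO basis, at B3LYP-D3(BJ)/def2-SVP on the data set's geometries. For the two carbon-carbon bonds the calculation gives a C4-C7 bond order of 0.41 at the transition state and a C8-C4 bond order of 0.23. For the two bonds to the proton it gives an O2-H2 bond order of 0.66 and an O9-H2 bond order of 0.19. The two carbon-oxygen bonds show a C8-O2 bond order of 1.34 and a C7-O9 bond order of 1.39. On how far the carbon-carbon bonds have come: C8-C4 stands at 75% of its change in bond order, and C4-C7 stands at 45% of its change in bond order. On the bonds to the proton: O2-H2 stands at 21% of its change in bond order, and O9-H2 stands at 20% of its change in bond order. Comparing the migration with the proton transfer, at the transition state, O2-H2 is less advanced than C8-C4, and at the transition state, O9-H2 is less advanced than C4-C7. Within the proton transfer itself, at the transition state, O2-H2 and O9-H2 are about equally far along. Over the whole set, on average the four forming and breaking bonds stand at 40% of their change in bond order at the transition state, and the calculation gives a synchronicity of 0.68 at the transition state. The charges at the two oxygens are a charge of -0.38 e on O2 at the transition state and a charge of -0.57 e on O9, with a charge of 0.35 e on H2.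

The question of height remains, and it needs a convention: what follows is electronic energy at B3LYP-D3/TZVP in the gas phase wherever nothing else is named, with each barrier counted from the reactant as the data set optimised it on its own. The energies are the RGD1 data set's own, at B3LYP-D3/TZVP; the set assigned the saddle point to this reaction with a trained classifier and reports no path followed from it at a DFT level; bond orders and charges are ours, at B3LYP-D3(BJ)/def2-SVP on the data set's geometries. For the forward direction the calculation gives a 40.9 kcal/mol barrier in electronic energy at B3LYP-D3/TZVP in the gas phase (above the reactant as the data set optimised it on its own). Between the two sides it gives a reaction energy of -3.3 kcal/mol in electronic energy at B3LYP-D3/TZVP in the gas phase (between the molecules of the two sides, each as the data set optimised it on its own). For the back reaction it gives a 44.2 kcal/mol reverse barrier in electronic energy at B3LYP-D3/TZVP in the gas phase (above the product as the data set optimised it on its own).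

The guesses can now be taken one by one. On the height: the blind forecast of 42.0 kcal/mol for the barrier in electronic energy at B3LYP-D3/TZVP in the gas phase (above the reactant as the data set optimised it on its own) came out 1.1 kcal/mol too high, which counts as a hit. On the place of the saddle point between the two sides: the blind forecast that the transition state would be central holds: the transition state is central. On the new bond to the proton: the blind forecast of 1.24 Å for O9-H2 at the transition state came out 0.40 Å too short. On the old bond to the proton: the forecast of 1.20 Å for O2-H2 came out 0.16 Å too long.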